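The single change lies in the aldehyde: `COC(=O)OC[CH:6]=[O:1]` carries a methoxycarbonyloxy group where `[O:1]=[CH:6]CF` carries a fluoro substituent. In each, the group stands on the methylene carbon attached to the carbonyl carbon C6. That carbon is next to an atom that gains a bond, and the group itself takes part in no drawn bond change. The partner in both members is the diene `C/C=C/C=C/Cl`, and the step of the methoxycarbonyloxy member is drawn as `C/[CH:9]=[CH:2]/[CH:8]=[CH:3]/Cl.COC(=O)OC[CH:6]=[O:1]>>COC(=O)OC[C@H:6]1[C@@H:3](Cl)[CH:8]=[CH:2][C@@H:9](C)[O:1]1`. Reading the labels, C3, the diene end that bears the chlorine, bonds to C6, and C9, the end that bears the methyl group, bonds to O1. Two bonds form, C3-C6 and C9-O1, and they close a ring of six atoms: O1, C6, C3, C8, C2 and C9. In the drawn product, C8-C2 rises to a double bond, C3-C8 drops to a single bond, C2-C9 drops to a single bond and C6-O1 drops to a single bond. The fluoro member is drawn with the bonds changing at the same labelled atoms.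

What does the exchange on the methylene carbon do to the barrier? Does it reach the bond that forms at C6, the bond that forms at O1, or the charges on the four atoms that take up new bonds? Does it alter how evenly the two bonds develop, or where the step ends?

The level is ωB97M-V/def2-TZVP//B3LYP-D3(BJ)/def2-SVP in the gas phase, the energies are given in electronic energy and a barrier is counted from the separated molecules, unless something else is named. For the barrier, in the calculation, from the fluoro member to the methoxycarbonyloxy member the barrier in electronic energy above the separated molecules at ωB97M-V/def2-TZVP//B3LYP-D3(BJ)/def2-SVP in the gas phase goes down by 1.7 kcal/mol, from 21.5 kcal/mol to 19.8 kcal/mol.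

Now the two transition states. In each member the reacting atoms form a ring of six atoms, and the shape is endo. The charges are IAO charges and the bond orders are of Wiberg's kind, in the IAO basis, at B3LYP-D3(BJ)/def2-SVP. The varied group stands one carbon away from C6. The bond to ask about next is C3-C6, and then C9-O1 at the other end of the ring. How far have these bonds come in the two members, and what charge sits on the atoms they join? The two members are about the same in the mean share of their change in bond order that the two forming bonds have made, the charge on C3, the charge on C9, the charge on C6 and the charge on O1, all at the transition state.

How evenly do C3-C6 and C9-O1 change? The synchronicity at the transition state of the fluoro member, 0.87, is larger than that at the transition state of the methoxycarbonyloxy member, 0.80. Along the reaction path, the transition state is central in both members.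

The product side remains. Each product holds the new ring with the chlorine on C3, the methyl group on C9 and the carbon bearing the varied group on C6. For the step as a whole, the reaction energy in electronic energy between the separate, relaxed molecules of the two sides at ωB97M-V/def2-TZVP//B3LYP-D3(BJ)/def2-SVP in the gas phase for the fluoro member, -30.9 kcal/mol, and that for the methoxycarbonyloxy member, -30.4 kcal/mol, are about the same. The optimised structures have barriers of their own as well: the barrier in electronic energy above the separated molecules at B3LYP-D3(BJ)/def2-SVP in the gas phase for the fluoro member, 15.9 kcal/mol, is higher than that for the methoxycarbonyloxy member, 12.9 kcal/mol.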